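What happens to the atoms of this ring in this step, and how high is its barrier?

Begin with what sits on the reacting atoms in `N[c:1]1n[c:5](N)[nH:4][c:8]1N>>[H]/[N:4]=[C:8](\N)[C@:1]1(N)N=[C:5]1N`: C1, C5 and C8 each carry an amino group, and N4 carries a hydrogen. A class means here the same pattern of bonds that form, break or change their order, between the same elements; its members are steps of two public data sets, computed anew.

The reactant is a neutral five-membered ring of three carbons and two nitrogens: C1, C5, C8, N4 and one ring nitrogen with no label. That unlabelled nitrogen stands between C1 and C5 and carries no hydrogen. N4 stands between C5 and C8. C1 and C8 are neighbours in the ring, and a drawing with alternating bonds puts a double bond between them. C5 has two ring nitrogens as neighbours, while C1 and C8 have one each.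

Now take the four labelled ring atoms. C5 and C1 are joined to each other through the unlabelled nitrogen alone in the reactant. In this step the new bond C5-C1 forms. N4-C5 breaks, and the five-membered ring is open between those two atoms. C8-C1 drops to a single bond, and N4-C8 rises to a double bond. At the saddle point, the reacting atoms C1, C5, N4 and C8 form a ring of four atoms.

The product holds a new ring of three atoms: C1, C5 and the unlabelled nitrogen, with a double bond from that nitrogen to C5, which bears its amino group. C1 now bears four single bonds: to its amino group, the ring nitrogen, C5 and C8. Outside the new ring, C8 bears its amino group and a double bond to N4, which bears its hydrogen at the end of an open chain.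

Geometries from B3LYP-D3(BJ)/def2-SVP; on them electronic energies in the gas phase, barriers from the minimum at the reactant end of the path. -0.3 kcal/mol: by so much this step's barrier moves from B3LYP/def2-SVP, 76.9 kcal/mol, to B3LYP-D3(BJ)/def2-SVP, 76.6 kcal/mol. Over 52 steps of the class, computed alike, that change has a median of +0.2 kcal/mol; its middle eight tenths run from -0.2 kcal/mol to +0.5 kcal/mol: this step lies under the lower end of that span. A small median move, +0.2 kcal/mol: what counts on a next step of this class computed alike is the allowance, 0.4 kcal/mol around the barrier at B3LYP/def2-SVP with the median added: it held in eight of ten or more of these steps. For this step the sum is 77.1 kcal/mol and the barrier at B3LYP-D3(BJ)/def2-SVP 76.6 kcal/mol: 0.5 kcal/mol apart, outside the allowance; taken as it is, the barrier at B3LYP/def2-SVP misses that at B3LYP-D3(BJ)/def2-SVP by 0.3 kcal/mol; this step is itself among the 52 steps counted.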